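Start with what sits on the double bond. The two alkenes are `COC(=O)[CH:4]=[C:5](C)C` and `CC(=O)OC[CH:4]=[C:5](C)C`, and each meets the same peracid, `CC(=O)OO`. Both alkenes carry two methyl groups on C5 and a single hydrogen on C4. The one change is the group on C4, an atom that gains a bond. In the methoxycarbonyl member the ester carbon is bonded directly to C4. In the acetoxymethyl member a methylene carbon is bonded to C4, and the acetoxy group hangs on that methylene.

The first reaction as drawn is `COC(=O)[CH:4]=[C:5](C)C.C[C:8](=[O:10])[O:2][OH:3]>>COC(=O)[C@@H:4]1[C:5](C)(C)[O:3]1.C[C:8]([OH:10])=[O:2]`, and the second is `CC(=O)OC[CH:4]=[C:5](C)C.C[C:8](=[O:10])[O:2][OH:3]>>CC(=O)OC[C@H:4]1[C:5](C)(C)[O:3]1.C[C:8]([OH:10])=[O:2]`. Reading the drawing, O3 leaves O2 and bonds to both C4 and C5, so C4-O3 and C5-O3 form while O3-O2 breaks. H3 moves off O3 onto O10, so O3-H3 breaks and H3-O10 forms. C4-C5 drops to a single bond. Inside the peracid, C8-O10 drops to a single bond and O2-C8 rises to a double bond. Each reaction gives a three-membered ring holding one oxygen, along with acetic acid, `CC(=O)O`.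

From the structures one would expect the oxygen delivered to the alkene to behave as an electrophile. The forecaster reasoned that the barrier would hang above all on how electron-rich the C4-C5 double bond was. The forecaster expected the conjugated ester of the methoxycarbonyl member to pull electron density out of that double bond. It reasoned that the alkene carbons would then be less willing to donate into the weak oxygen-oxygen bond of the peracid. The forecaster judged that the methylene unit would insulate the ester in the acetoxymethyl member, and that this group would cost only a small amount. The forecaster expected the acetoxymethyl alkene to have the lower barrier, and it guessed a definite size for the gap.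

Unless something else is named, barriers are counted from the separated molecules and given in electronic energy, in the gas phase, at ωB97M-V/def2-TZVP//B3LYP-D3(BJ)/def2-SVP. The blind forecast that the acetoxymethyl member would have the lower barrier holds: the barrier in electronic energy above the separated molecules at ωB97M-V/def2-TZVP//B3LYP-D3(BJ)/def2-SVP in the gas phase for the methoxycarbonyl member, 24.2 kcal/mol, is higher than that for the acetoxymethyl member, 20.1 kcal/mol. On the size of that gap, the blind forecast of 4.0 kcal/mol for the gap by which the acetoxymethyl member would lie below the other, both barriers taken in electronic energy above the separated molecules at ωB97M-V/def2-TZVP//B3LYP-D3(BJ)/def2-SVP in the gas phase, came out 0.1 kcal/mol too small, which counts as a hit. In the calculation, the barrier in electronic energy above the separated molecules at ωB97M-V/def2-TZVP//B3LYP-D3(BJ)/def2-SVP in the gas phase of the acetoxymethyl member lies 4.1 kcal/mol below that of the methoxycarbonyl member.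

Now the transition states. By bond order is meant the Wiberg bond order in the IAO basis, by charge the IAO charge, at B3LYP-D3(BJ)/def2-SVP. The transition state is early in both members.

Take C4-O3, the new bond on the atom that carries the changed group. C4-O3 is further along than O3-H3 at the transition state of the methoxycarbonyl member, and at the transition state of the acetoxymethyl member, C4-O3 is further along than O3-H3. C4-O3 is further along than H3-O10 at the transition state of the acetoxymethyl member.

Then comes C5-O3, the new bond on the carbon with the two methyl groups. C5-O3 is further along than O3-H3 at the transition state of the methoxycarbonyl member, and C5-O3 is further along than O3-H3 at the transition state of the acetoxymethyl member. C5-O3 is further along than H3-O10 at the transition state of the methoxycarbonyl member.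

Then comes O3-O2, the peroxide bond. At the transition state of the methoxycarbonyl member, O3-H3 is less advanced than O3-O2, and at the transition state of the acetoxymethyl member, O3-H3 is less advanced than O3-O2. At the transition state of the methoxycarbonyl member, O3-O2 is further along than C4-O3. O3-O2 is further along than H3-O10 at the transition state of the methoxycarbonyl member, and O3-O2 is further along than H3-O10 at the transition state of the acetoxymethyl member.

Over the reacting set as a whole, the two members are about the same in the mean share of their change in bond order that the several forming and breaking bonds have made, the charge on O3, the charge on H3, the charge on O2, the charge on O10 and the synchronicity, all at the transition state.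

The two alkene carbons come next. The charge on C4 at the transition state of the acetoxymethyl member, -0.08 e, is more positive than that at the transition state of the methoxycarbonyl member, -0.14 e, and the charge on C5 at the transition state of the acetoxymethyl member, 0.15 e, is more negative than that at the transition state of the methoxycarbonyl member, 0.19 e.

At the far end of the step stand the epoxide and acetic acid. The reaction energy in electronic energy between the separate, relaxed molecules of the two sides at ωB97M-V/def2-TZVP//B3LYP-D3(BJ)/def2-SVP in the gas phase for the acetoxymethyl member, -51.7 kcal/mol, is lower than that for the methoxycarbonyl member, -48.9 kcal/mol.

Last comes a second pair of barriers: the barrier in electronic energy above the separated molecules at B3LYP-D3(BJ)/def2-SVP in the gas phase for the acetoxymethyl member, 7.6 kcal/mol, is lower than that for the methoxycarbonyl member, 12.6 kcal/mol.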